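`CC[S@:3](=O)[O:6][CH2:2][CH:9]=[C:1](C)C`

What do people mean by the barrier of this step, when one saddle point can be quoted as several different numbers?

Let us start with the ring of five atoms in which the bonds change: S3, O6, C2, C9 and C1, in the step `CC[S@:3](=O)[O:6][CH2:2][CH:9]=[C:1](C)C>>CC[S@:3](=O)(=[O:6])[C:1](C)(C)[CH:9]=[CH2:2]`. Take the left side slowly. S3 carries an ethyl group and one doubly bonded oxygen, and it holds the chain through O6. That chain has a methylene end at C2, and C1 at its other end carries two methyl groups. On the right side, the sulfur is joined directly to C1, and C2 is a terminal methylene group. Reading across the arrow, C1-S3 forms and C2-O6 breaks. C9-C2 rises to a double bond, C1-C9 drops to a single bond, and O6-S3 rises to a double bond.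

The step drawn here, read from left to right, is a [2,3] rearrangement of an allyl sulfinate to an allyl sulfone.

Now for what the drawing leaves open. How high does the saddle point stand above the reactant? Does that height change when other methods are applied to the same structures? What happens to it in a continuum solvent? And where does the path finish, relative to its start?

A height needs a convention before it means anything. Energies are given in electronic energy at ωB97M-V/def2-TZVP//B3LYP-D3(BJ)/def2-SVP in the gas phase, unless something else is named, and a barrier is counted from the reactant at its lowest located minimum. For this saddle point, the calculation gives a barrier of 34.4 kcal/mol at ωB97M-V/def2-TZVP//B3LYP-D3(BJ)/def2-SVP in the gas phase, in electronic energy, above the reactant at its lowest located minimum.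

That is our reference number, and now we can vary one thing at a time. The structures stay exactly as they were, and only the method for the energy changes. With the saddle point and the minima on both sides kept as optimised at B3LYP-D3(BJ)/def2-SVP, the barrier in electronic energy above the reactant at its lowest located minimum in the gas phase comes to 32.6 kcal/mol at B3LYP-D3(BJ)/def2-SVP, 33.6 kcal/mol at B3LYP/6-31G(d), 39.6 kcal/mol at M06-2X/6-311+G(d,p), 29.1 kcal/mol at PBE0-D3(BJ)/def2-TZVP and 34.4 kcal/mol at ωB97M-V/def2-TZVP.

It helps to compare these with the method that produced the geometries. With B3LYP-D3(BJ)/def2-SVP as the reference, M06-2X/6-311+G(d,p)//B3LYP-D3(BJ)/def2-SVP gives a barrier, counted from the reactant at its lowest located minimum, that is 7.0 kcal/mol higher, in electronic energy in the gas phase. In the opposite direction, with B3LYP-D3(BJ)/def2-SVP as the reference, PBE0-D3(BJ)/def2-TZVP//B3LYP-D3(BJ)/def2-SVP gives a barrier, counted from the reactant at its lowest located minimum, that is 3.5 kcal/mol lower, in electronic energy in the gas phase.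

The medium comes last, with four continuum treatments taken in turn. At B3LYP-D3(BJ)/def2-SVP, in electronic energy, a conductor-like polarizable continuum model of acetonitrile in place of the gas phase lowers the barrier, counted from the reactant at its lowest located minimum, by 4.4 kcal/mol. Staying with that solvent, at B3LYP-D3(BJ)/def2-SVP, in electronic energy, the SMD (solvation model based on density) continuum model of acetonitrile in place of the gas phase lowers the barrier, counted from the reactant at its lowest located minimum, by 3.4 kcal/mol. Turning to the second solvent, at B3LYP-D3(BJ)/def2-SVP, in electronic energy, a conductor-like polarizable continuum model of toluene in place of the gas phase lowers the barrier, counted from the reactant at its lowest located minimum, by 2.4 kcal/mol. With its other model, at B3LYP-D3(BJ)/def2-SVP, in electronic energy, the SMD (solvation model based on density) continuum model of toluene in place of the gas phase lowers the barrier, counted from the reactant at its lowest located minimum, by 1.3 kcal/mol.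

That leaves the last question, the end of the path. The step carries a reaction energy of 5.4 kcal/mol at B3LYP-D3(BJ)/def2-SVP in the gas phase, in electronic energy, between the minima at the two ends of the path. The path ends with a reaction energy of -7.5 kcal/mol at ωB97M-V/def2-TZVP//B3LYP-D3(BJ)/def2-SVP in the gas phase, in electronic energy, between the minima at the two ends of the path.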